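Where along its path does the saddle point of the step `CCO[C@H:8]1[C:5](=O)[C:9](C)=[C:7]1C>>CCO/[CH:8]=[C:7](\C)[C:9](C)=[C:5]=O` lie, and where does that stand among the steps of its class?

On the reacting atoms, the drawn reactant carries three groups besides its carbonyl oxygen. C8 bears an ethoxy group and one hydrogen, and it is drawn as a stereocentre. C7 and C9 bear one methyl group each. C5 is the carbonyl carbon and bears the oxygen and no other group. The ring of the reactant holds four carbon atoms, in the sequence C8, C5, C9, C7 and back to C8. Its double bond joins C9 to C7, and C5 stands between C8 and C9. The ethoxy oxygen is thus attached directly to a ring carbon bonded to C5. The methyl group on C7 stands next to C8, and the methyl group on C9 stands next to C5.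

As drawn, from left to right, this step is an electrocyclic ring opening of a cyclobutenone to a vinylketene.

Reading the two sides atom by atom, four bonds of the carbon skeleton change: one breaks, two gain order and one loses order. C5-C8 breaks, and the ring is open. C5-C9 rises to a double bond, and C5 then has two double bonds, one to C9 and one to its oxygen. C7-C8 rises to a double bond. C9-C7 drops to a single bond. The four carbons of the product form an open chain in the sequence C8, C7, C9, C5. Every group stays on the atom that bore it: the ethoxy group and the hydrogen on C8, the methyl groups on C7 and C9, the oxygen on C5. The stereocentre of the reactant is gone in the product, where C8 has three neighbours, namely the hydrogen, the ethoxy oxygen and C7. The bond to watch along the path is C5-C8, the one that breaks.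

How far a bond has come means the share that it has made of its change in Wiberg bond order between the path's two ends; energies are electronic, at B3LYP-D3(BJ)/def2-SVP, in the gas phase, counted from the minimum at the reactant end of the path. 24.0 kcal/mol is the barrier, +3.9 kcal/mol the reaction energy. At the saddle point C5-C8 measures 2.11 Å (bond order 0.39). 59%: so far the breaking bond has come at the saddle point; over 632 steps of the class, computed alike, the median is 59%, and the middle eight tenths run from 56% to 63%: this step lies inside that span. Halved at the median of their reaction energies, -1.5 kcal/mol, these steps show a median of 58% at the saddle points of the half with the lower reaction energies and of 60% in the other half: in this class the bonds have come less far at the saddle points of the steps with the lower reaction energies; this step is of the half with the higher reaction energies. Three classes computed alike, in the order of their median reaction energies, each with that median and with the median of how far the bonds have come at its saddle points: 405 steps of the kind a 1,3-dipolar cycloaddition of a sulfine (a thiocarbonyl oxide) to an alkyne: -57.5 kcal/mol, 30%; 36 steps of the kind a transfer of two hydrogens from an amine borane to an imine: -19.1 kcal/mol, 38%; this step's own class, 632 steps: -1.5 kcal/mol, 59%. Within 4 points of the median of this step's class: there lie eight of ten or more of its steps, and so much a next step of the class has to allow for; less far the lower that next step's reaction energy. At the more reliable ωB97M-V/def2-TZVP the median reaction energy for the 1,3-dipolar cycloaddition of a sulfine to an alkyne would be about -50 kcal/mol in place of -57.5 kcal/mol.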